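`O=c1o[cH:1][cH:7][cH:6][cH:8]1.C1CC1[CH:9]=[CH2:3]>>O=C1O[C@@H:1]2[CH:7]=[CH:6][C@H:8]1[C@@H:9](C1CC1)[CH2:3]2`

`O=c1o[cH:1][cH:7][cH:6][cH:8]1.Brc1ccc([CH:9]=[CH2:3])cc1>>O=C1O[C@@H:1]2[CH:7]=[CH:6][C@H:8]1[C@@H:9](c1ccc(Br)cc1)[CH2:3]2`

Each of the two reactions drawn here, read from left to right, is a Diels-Alder reaction of a 2-pyrone with an alkene.

The cyclopropyl member and the 4-bromophenyl member differ in one group, the one carried on C9 of the alkene. The cyclopropyl member has a three-membered carbon ring at that position. The 4-bromophenyl member has a benzene ring there, with bromine on the ring carbon opposite the point of attachment. In both alkenes the double bond is C9-C3, and C3 is a methylene end with no substituent.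

The other partner is the same in both reactions, the pyrone `O=c1[cH:8][cH:6][cH:7][cH:1]o1`. This is a six-membered ring of five carbons and one oxygen, with a carbonyl group beside the ring oxygen. Its diene runs C1, C7, C6, C8: C1 is bonded to the ring oxygen, and C8 is bonded to the carbonyl carbon.

Two new bonds form in each reaction: C8-C9 and C1-C3. No bond breaks as drawn. C9-C3 drops to a single bond, as do C8-C6 and C7-C1, while C6-C7 rises to a double bond. The changed group therefore stands directly on a reacting atom, C9, which gains the bond to C8.

Each product is a bridged bicyclic lactone with C1 and C8 at the bridgeheads. Its three bridges are the ring oxygen with the carbonyl carbon, C7 with C6, and C3 with C9. The group stays on C9, and the products differ only in that group.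

The barriers are told at B3LYP-D3(BJ)/def2-SVP, in the gas phase, all of them; the zero of both barriers is the separated molecules; one set of geometries, from B3LYP-D3(BJ)/def2-SVP, serves both kinds of energy, and the harmonic frequencies come from there too; at 1.0 kcal/mol or less a gap counts as too close to call; the free energies are for 298.15 K, each molecule taken as an ideal gas at 1 atm; two freely moving molecules have become one body at the saddle point, which trades translation and rotation for vibration, and the free energy counts this trade where the electronic energy does not.

The cyclopropyl member's barrier stands at 16.4 kcal/mol and the 4-bromophenyl member's at 13.5 kcal/mol in electronic energy; between the two lies a gap of 2.9 kcal/mol, the 4-bromophenyl member being the lower.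

For the cyclopropyl member the barrier in free energy is 31.0 kcal/mol, for the 4-bromophenyl member it is 28.4 kcal/mol: the two lie 2.6 kcal/mol apart, and the 4-bromophenyl member has the lower barrier.

The cyclopropyl member's barrier moves by +14.6 kcal/mol from electronic energy to free energy, the 4-bromophenyl member's by +14.9 kcal/mol; taken as the 4-bromophenyl member's barrier less the cyclopropyl member's, the gap is -2.9 kcal/mol in electronic energy and -2.6 kcal/mol in free energy, a move of 0.3 kcal/mol.

Over 178 counted pairs, made of 125 reactions of this class, 15.0 kcal/mol is the median size of a barrier's move and 0.4 kcal/mol that of a gap's; eight of ten gaps move by 0.7 kcal/mol or less; 128 of the pairs have a gap that is called in electronic energy: in free energy the order is kept in 116 of these, turned round in 1 and too close to call in 11; this pair is among those counted.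

Should a further pair of this class come up, carry the gap over from electronic energy to free energy unchanged and allow 0.7 kcal/mol, which covers eight cases of ten; the barriers themselves move at least twice as far: 15.0 kcal/mol in the median against 0.4 kcal/mol; these numbers are on the change of the kind of energy alone, not on how true the harmonic treatment is.

For this pair the gap's move is 0.3 kcal/mol: within the 0.7 kcal/mol of eight in ten; the pair's order holds: the 4-bromophenyl member has the lower barrier in electronic energy and in free energy.

How often such an estimate holds was counted on some computed cases of the class; for further cases it may hold less often.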